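The bonds to be made and broken stand in the drawn reaction `C[Se@:6](=[O:3])[CH2:9][CH2:7]CC#N>>C[Se:6][OH:3].N#CC[CH:7]=[CH2:9]`: H7-O3 forms, while H7-C7 and C9-Se6 break. The step drawn here, read from left to right, is a selenoxide syn elimination. The single molecule on the reactant side, `C[Se@:6](=[O:3])[CH2:9][CH2:7]CC#N`, is a selenoxide whose selenium atom Se6 is drawn as a stereocentre, with the oxygen O3 doubly bonded to it and the methylene carbon C9 attached as the start of a nitrile-bearing chain. Next along that chain stands C7, a second methylene carbon, which holds H7 and carries a cyanomethyl group. The product side has two molecules. One, `C[Se:6][OH:3]`, is methaneselenenic acid: O3 now bears the former H7, the selenium-oxygen bond is drawn single, and Se6 is drawn with no stereocentre. The other, `N#CC[CH:7]=[CH2:9]`, is allyl cyanide, where C7-C9 rises to a double bond; C9 is a terminal methylene end, and C7 is an alkene carbon with one hydrogen and the cyanomethyl group. A single level serves throughout, B3LYP-D3(BJ)/def2-SVP in the gas phase, for geometries and harmonic frequencies too; each reaction energy is the difference between the separate, relaxed molecules of the two sides: what the product side has, less what the reactant side has; in this class one molecule becomes two. This step's reaction energy: 4.7 kcal/mol in electronic energy, 2.3 kcal/mol with zero-point energy; the correction is -2.4 kcal/mol. Every vibration keeps some energy even at absolute zero, its zero-point energy; where one molecule splits, some of its vibrations turn into translation and rotation of the two parts, which takes from the product side's zero-point energy. For the 8,144 computed steps of whatever class in which one molecule becomes two, the largest with 24 non-hydrogen atoms, around a median of -3.8 kcal/mol, four in five of the corrections lie from -5.0 kcal/mol to -2.4 kcal/mol; for a step whose class is not counted, that gives: electronic reaction energy less 3.8 kcal/mol, margin 1.4 kcal/mol. In this class by itself 106 steps are counted: a median correction of -2.3 kcal/mol, with four in five from -2.7 kcal/mol to -1.9 kcal/mol; this step's own correction lies inside that range. For a further step of the class: take 2.3 kcal/mol off its electronic reaction energy to obtain the one with zero-point energy; margin 0.4 kcal/mol, as far as that range reaches from the median; the two margins come from how far the corrections scatter; the error of the level itself is in neither. This step by the coarser rule: 0.9 kcal/mol, against 2.3 kcal/mol from the calculation, a gap of 1.4 kcal/mol, inside that rule's margin of 1.4 kcal/mol. The class's rule, worked likewise: 4.7 kcal/mol less 2.3 kcal/mol gives 2.4 kcal/mol, 0.1 kcal/mol from the computed 2.3 kcal/mol, inside the class's margin of 0.4 kcal/mol; here the class's rule comes nearer.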